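`C[CH:1]=[C:3]=O.FC(F)[CH:4]=[O:7]`

Which bonds change when this ketene and this aldehyde combine, and how is the reaction energy of the step corrected? A methyl group sits on C1, the terminal carbon of the ketene `C[CH:1]=[C:3]=O`, and a difluoromethyl group sits on C4, the carbonyl carbon of the aldehyde `FC(F)[CH:4]=[O:7]`. The one product is `C[C@@H:1]1[C:3](=O)[O:7][C@H:4]1C(F)F`. The step drawn here, read from left to right, is a [2+2] cycloaddition of a ketene with a carbonyl compound to a beta-lactone. C3 is the central carbon of the ketene, and O7 is the oxygen of the aldehyde. Two bonds form: C1-C4 links the carbon bearing the methyl group to the carbon bearing the difluoromethyl group, and C3-O7 links the central ketene carbon to the aldehyde oxygen. No bond is lost outright in the drawing: C1-C3 drops to a single bond, and C4-O7 drops to a single bond. The product holds a four-membered ring with one oxygen atom in it. C1 and C4 each carry one hydrogen and become stereocentres, with a configuration drawn at each in the product.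

For both reaction energies the reactant side's energy is taken off the product side's: a difference between the separate, relaxed molecules of the two sides; the geometries, the harmonic frequencies and the energies all come from one level, B3LYP-D3(BJ)/def2-SVP in the gas phase; the class is one in which two molecules become one. This step's reaction energy is -39.9 kcal/mol in electronic energy and -34.8 kcal/mol with zero-point energy: a correction of +5.1 kcal/mol. Zero-point energy is what vibrations hold even at absolute zero; one molecule made from two has more vibrations than the two had together. Class aside, over 22,029 computed steps in which two molecules become one, none larger than 28 non-hydrogen atoms, the middle one of the corrections is +4.5 kcal/mol; four in five stay between +3.4 kcal/mol and +5.6 kcal/mol; a step of an unknown class can go by this: add 4.5 kcal/mol to its electronic reaction energy, give or take 1.1 kcal/mol. That margin comes from the classes counted, most of them cycloadditions, and holds less often outside them. In this class by itself 383 steps are counted: a median correction of +4.8 kcal/mol, with four in five from +4.2 kcal/mol to +5.2 kcal/mol; the step told here stands inside that range. Knowing the class sharpens the estimate: add 4.8 kcal/mol to the electronic reaction energy of a further step to reach the one with zero-point energy, margin 0.6 kcal/mol (how far that range reaches from its median); such a margin covers the correction alone and says nothing of how accurate either reaction energy is. On this step, by the count of molecules alone, -39.9 kcal/mol plus 4.5 kcal/mol gives -35.4 kcal/mol, 0.6 kcal/mol from the computed -34.8 kcal/mol: inside the count's margin of 1.1 kcal/mol. With the class known, -39.9 kcal/mol plus 4.8 kcal/mol comes to -35.1 kcal/mol, which leaves 0.3 kcal/mol to the computed -34.8 kcal/mol, inside the class's margin of 0.6 kcal/mol; on this step the class's rule is the closer of the two.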